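Student: This ring gives up two hydrogen atoms and ends as an arene; how far along its path does the saddle point of that step lie, and does the step go with others of its kind?

Tutor: Let us begin at the reactant end of the path, before any bond has started to change, with the reaction as drawn: `CC(C)C[C:5]1=[CH:9][CH2:10][CH:3]=[C:8](C)[CH2:1]1>>CC(C)C[c:5]1[cH:9][cH:10][cH:3][c:8](C)[cH:1]1.[H][H]`.

As drawn, from left to right, this step is a loss of dihydrogen from a cyclohexa-1,4-diene to an arene.

The reactant, `CC1=CCC=C(CC(C)C)C1`, is a six-membered carbon ring with two carbon-carbon double bonds and two ring methylene groups. The products are the arene `Cc1cccc(CC(C)C)c1` and dihydrogen `[H][H]`.

Walk round the ring of the reactant, atom by atom. C1 is a methylene carbon, bearing H1 and another hydrogen, and it is bonded to C5 and to C8. C5 carries an isobutyl group and is doubly bonded to C9. C9 bears one hydrogen and is bonded to C10, the other methylene carbon, which holds H10 and another hydrogen. C10 is also bonded to C3, which bears one hydrogen and is doubly bonded to C8. C8 carries a methyl group.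

Now look at the reacting atoms. C1 and C10 are the carbons whose hydrogens depart, and two ring atoms separate them on either way round: C5 and C9 on one side, C8 and C3 on the other. Neither C1 nor C10 bears a carbon substituent. The neighbours of C1 are the two substituted ring carbons, with the isobutyl group on C5 and the methyl group on C8. The neighbours of C10, C9 and C3, each carry a single hydrogen.

Three bonds form or break in the same step. H10-C10 breaks, C1-H1 breaks, and H10-H1 forms, joining two hydrogen atoms that start on different carbons. Around the ring, C10-C3, C10-C9, C8-C1 and C1-C5 are drawn single in the reactant, and each gains double-bond character on the way to the arene. C5-C9 and C3-C8 are drawn double in the reactant, and in the arene they stand as ring bonds drawn like their neighbours.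

How far have the three bonds come at the saddle point, and where does that place this step among its like?

Energies are electronic, at B3LYP-D3(BJ)/def2-SVP in the gas phase, counted from the minimum at the reactant end of the path; how far a bond has come means the share made of its change in Wiberg bond order between the path's two ends.

This step's barrier is 46.6 kcal/mol and its reaction energy -1.5 kcal/mol.

The saddle point has H10-H1 at 1.04 Å (bond order 0.42), H10-C10 at 1.50 Å (bond order 0.46) and C1-H1 at 1.50 Å (bond order 0.47).

47%: so far, on the mean, the three forming and breaking bonds have come at the saddle point; over 113 steps of the class, computed alike, the median is 48%, and the middle eight tenths run from 46% to 48%: this step lies at the lower edge of that span, within a point of its end.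

Halved at the median of their reaction energies, -2.4 kcal/mol, these steps show a median of 47% at the saddle points of the more downhill half and of 48% in the other half: within a point of each other: in this class the two halves do not part; this step is of the less downhill half.

Its class beside two others computed alike, in the order of their median reaction energies; each gives that median and the median of how far the bonds have come at the saddle points: 207 steps of the kind a 1,3-dipolar cycloaddition of a nitrile ylide to an alkyne: -86.8 kcal/mol, 19%; 72 steps of the kind a 1,3-dipolar cycloaddition of a nitrone to an imine: -11.8 kcal/mol, 44%; this step's own class, 113 steps: -2.4 kcal/mol, 48%.

Within 2 points of the median of this step's class: there lie eight of ten or more of its steps, and so much a next step of the class has to allow for.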